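Notes to self on this one. Start with the groups around the reacting atoms in `COC(=O)[C@:3]12[C@@H](C3CC3)C[C@H:7]([CH:1]=[CH:6]1)[O:2][C:5]2=O>>COC(=O)[C:3]1=[CH:6][CH:1]=[CH:7]C[C@@H]1C1CC1.O=[C:5]=[O:2]`: C3 is a quaternary bridgehead carrying the methyl ester group, and the ring carbon bonded to it carries a cyclopropyl group and one hydrogen. The step drawn here, read from left to right, is a retro-Diels-Alder loss of carbon dioxide from the bicyclic adduct of a 2-pyrone and an alkene.

C7 is the other bridgehead. It bears one hydrogen, O2 and a ring methylene group, and that methylene is bonded to the carbon with the cyclopropyl group. Three bridges join C3 and C7: the two-carbon link just named, the carbon-carbon double bond between C6 and C1, with one hydrogen on each, and the lactone unit. In that lactone unit C5 is bonded to C3 and to O2 and has a carbonyl oxygen of its own, while O2 is bonded to C7.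

Two bonds break, both in the lactone unit: C3-C5 and C7-O2. C5 departs with O2 and its carbonyl oxygen as carbon dioxide, where O2-C5 rises to a double bond. The other product is a six-membered carbocycle with two ring double bonds: C3-C6 rises to a double bond, C1-C7 rises to a double bond, and C6-C1 drops to a single bond. C3 now bears the ester group on a double-bond carbon, and C7 has lost O2 and keeps its hydrogen.

Geometries from B3LYP-D3(BJ)/def2-SVP; on them electronic energies in the gas phase, barriers from the reactant at its lowest located minimum. -1.8 kcal/mol: by so much this step's barrier moves from B3LYP-D3(BJ)/def2-SVP, 29.7 kcal/mol, to B3LYP-D3(BJ)/def2-TZVP, 27.9 kcal/mol. The 244 steps of its class computed alike show -2.4 kcal/mol in the median for that change, eight of ten between -3.0 kcal/mol and -1.9 kcal/mol: this step lies over the upper end of that span. The barrier at B3LYP-D3(BJ)/def2-SVP with the class's median added came within 0.6 kcal/mol of the barrier at B3LYP-D3(BJ)/def2-TZVP in eight of ten or more of these steps: allow for as much on a next step of the class. If nothing is added, this step's barrier at B3LYP-D3(BJ)/def2-SVP is 1.8 kcal/mol off the one at B3LYP-D3(BJ)/def2-TZVP; adding the median gives 27.3 kcal/mol and leaves 0.6 kcal/mol: within the allowance; that allowance is the span's longer side from the median: a step can lie beyond the end nearer the median and within the allowance. This step is one of the 244 steps counted. B3LYP-D3(BJ)/def2-TZVP puts this step's barrier too low: on the same geometries ωB97M-V/def2-TZVP gives 36.6 kcal/mol.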